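`C[C@H:9]1[C:6](=O)[CH:4]=[C:1]1[N+](=O)[O-]`

Look at the reactant in front of you and read off its substituents. The molecule holds a four-membered ring with a carbonyl group and a carbon-carbon double bond in it. C9 carries a methyl group and a hydrogen and is a stereocentre. C6, its neighbour, is the carbonyl carbon. C4, next round the ring, carries a single hydrogen and is joined by the double bond to C1. C1 carries the nitro group and is bonded back to C9, so the nitro group and the methyl group stand on neighbouring ring atoms.

Here is the step as drawn: `C[C@H:9]1[C:6](=O)[CH:4]=[C:1]1[N+](=O)[O-]>>C/[CH:9]=[C:1](/[N+](=O)[O-])[CH:4]=[C:6]=O`.

Now compare the two sides, atom by atom. C6-C9 breaks, and the ring is gone with it. This bond joins C9, the carbon with the methyl group, to C6, the carbonyl carbon. C6-C4 rises to a double bond, so C6 has double bonds to C4 and to its oxygen on the right. C1-C9 rises to a double bond as well. C4-C1 drops to a single bond. Count the rings on the right-hand side: there are none. The chain there runs from the methyl group through C9, C1, C4 and C6 to the oxygen, and the nitro group stays on C1.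

The step drawn here, read from left to right, is an electrocyclic ring opening of a cyclobutenone to a vinylketene.

Two conventions come next. Unless the sentence names something else, read every energy as electronic energy at B3LYP-D3(BJ)/def2-SVP in the gas phase and every barrier as measured from the minimum at the reactant end of the path. Also, the bond orders are of Wiberg's kind, in the IAO basis.

Now you follow the path. Begin with the length and bond order of C6-C9. Once 5% of the stretch of the path in which the bonds change lies behind, the electronic energy at B3LYP-D3(BJ)/def2-SVP in the gas phase has come to 10.4 kcal/mol above the minimum at the reactant end of the path; C6-C9 measures 1.68 Å (bond order 0.83).

Where along the stretch does C6-C9 reach the midpoint of its change? C6-C9 has made half of its change by 47% of the stretch of the path in which the bonds change.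

Where does the transition state lie? The transition state comes at 51% of that stretch.

How high does it stand? In the calculation you get a barrier of 25.4 kcal/mol at B3LYP-D3(BJ)/def2-SVP in the gas phase, in electronic energy, above the minimum at the reactant end of the path. Beside it stands a barrier of 28.9 kcal/mol at ωB97M-V/def2-TZVP//B3LYP-D3(BJ)/def2-SVP in the gas phase, in electronic energy, above the minimum at the reactant end of the path.

And how far has the bond change come at the transition state? Judged by how far the bond change has come at the transition state, 55% (under 40% early, over 60% late), the transition state is central; the per cent of the stretch says where it lies on the way, which is another measure. The path has a single stage.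

Now return to C6-C9, on the other side of the transition state. Once 96% of the stretch of the path in which the bonds change lies behind, the electronic energy at B3LYP-D3(BJ)/def2-SVP in the gas phase has come to 10.9 kcal/mol above the minimum at the reactant end of the path; C6-C9 measures 2.46 Å (bond order 0.11). The path goes on beyond the point at 96% of that stretch: the energy there is still 22.3 kcal/mol above the minimum at the product end of the path. The step has a reaction energy of -11.4 kcal/mol at B3LYP-D3(BJ)/def2-SVP in the gas phase, in electronic energy, between the minima at the two ends of the path.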